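Which bonds form and break when this ketone meets the iridium hydride? Look at the step: `c1cc(-c2cc3c(s2)C2(CCCCC2)CC[C:9]3=[O:1])cc([NH2:2])n1.[IrH+:4]<-1<-2<-3<-45(<-[NH2:6]CC[N:5]5S(C)(=O)=[O:8])<-[c]5([c]4([c]1(C)[c-]2([c]53C)C)C)C>>c1cc(-c2cc3c(s2)C2(CCCCC2)CC[C@@H:9]3[OH:1])cc([NH2:2])n1.[Ir+:4]<-1<-2<-3<-45([N:5](CC[NH:6]5)S(C)(=O)=[O:8])<-[c-]5([c]4(C)[c]3([c]2([c]15C)C)C)C`. As drawn, C9-H4 and O1-H6 form, and Ir4-H4 and N6-H6 break. The step is the reduction of a carbonyl group by an iridium hydride and the amine bound beside it. The ligands of Ir4 at the start include pentamethylcyclopentadienyl and a mesylated ethylenediamine. Both energies and geometries stem from OrbMol v2 (a neural network potential). The charges drawn on the metal and on its ring cancel, and the complex is neutral. The two drawn molecules lie together as one complex at the start and at the end. H4 is the hydride on Ir4, H6 sits on N6, and O8 belongs to the sulfonyl group on N5. The ketone carbon C9 joins the thiophene directly, in a ring fused to it that also holds a spiro cyclohexane, and the thiophene bears a pyridine whose amino group carries H2.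

The forecaster had the drawing, the kind of step, the method and a note on the starting form, but no number. The forecaster took the hydride on Ir4 to be well activated by the electron-rich methylated ring, and N6-H6 to be acidic on its metal centre. The mesyl group on N5, it reasoned, made N6-H6 a better proton donor while leaving the hydride a little poorer. It pictured the pair working together in an outer-sphere arrangement, with O1 taking H6 as C9 took H4, the hydride leading and the proton following late. The ketone struck it as a weak acceptor, as reduction gave up the conjugation of C9 with the thiophene, and it judged the spiro ring too remote to matter, while the aminopyridine might hold on to O8 and settle the starting minimum a little. With a hydrogen-bonded encounter complex at the start, it settled on a moderate barrier. For the end it weighed the new bonds against those lost and against the poorly stabilised amido metal centre, and it let a hydrogen bond from the alcohol win part of this back, which left the step slightly uphill. At the transition state it pictured Ir4-H4 moderately stretched and C9-H4 already short.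

What did the calculation find? OrbMol v2 approximates ωB97M-V/def2-TZVPD; a small network taught at that level on similar steps corrected its electronic energies. Zero-point energy is not part of the electronic energies, while a hydrogen moves in this step. The zero is the starting minimum, with gas-phase electronic energy. The computation yields a 31.4 kcal/mol barrier and 25.5 kcal/mol for the reverse step. Only one starting arrangement and conformer of the partners was followed. On the barrier the forecaster gave 11.0 kcal/mol, which is 20.4 kcal/mol too low. The second minimum sits 5.9 kcal/mol above the first, and on end minus start the forecaster offered 4.0 kcal/mol, which is 1.9 kcal/mol too low.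

Now follow the hydride. Ir4-H4 is 1.58 Å in the starting form and 1.92 Å at the top of the barrier, and the guess for Ir4-H4 at the transition state, 1.74 Å, turned out 0.18 Å too short. C9-H4 is 1.25 Å at the top of the barrier and 1.10 Å in the final form, and the forecast of 1.52 Å for C9-H4 in the transition structure lay 0.27 Å too long. At the transition state the hydride lies nearer to carbon than to the metal but still bridges both, and the proton is on the move. N6-H6 runs from 1.02 Å in the starting form to 1.15 Å at the top of the barrier. The saddle-point length of O1-H6 is left out, as the method fixes it less well. In the final form O1-H6 reads 0.98 Å. In the starting form O1-C9 is 1.22 Å, at the top of the barrier 1.32 Å, in the final form 1.41 Å.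

And the metal's grip on its nitrogens? At the top of the barrier Ir4-N6 is 2.10 Å; it is 2.15 Å in the starting form and 1.99 Å in the final form. At the top of the barrier Ir4-N5 comes to 2.10 Å; it is 2.15 Å in the starting form and 2.02 Å in the final form. At the top of the barrier the angle Ir4-H4-C9 comes to 152°, and at the top of the barrier the angle N6-H6-O1 comes to 163°. What of H2 on the amino group and O8 on the sulfonyl group? At the top of the barrier H2···O8 measures 2.8 Å; it is 2.0 Å in the starting form and 2.0 Å in the final form. Just this one step of the cycle was computed.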